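`CO[C:7]1=[CH:3]C[CH:1]=[CH:6]1.N#C[C:9](C#N)=[CH2:8]`

Look at the bonds before anything else. C3-C9 forms and C1-C8 forms; those are the two new bonds. In the five-membered ring of `CO[C:7]1=[CH:3]C[CH:1]=[CH:6]1`, C3-C7 drops to a single bond, C6-C1 drops to a single bond, and C7-C6 rises to a double bond. In `N#C[C:9](C#N)=[CH2:8]`, C9-C8 drops to a single bond. Where do the groups sit? The methoxy group stands on C7, next to C3. Both cyano groups stand on C9, while C8 is a plain methylene end. The product is the bicycle `CO[C:7]1=[CH:6][C@H:1]2C[C@@H:3]1[C:9](C#N)(C#N)[CH2:8]2`. At the saddle point the reacting atoms form a ring of six atoms: C1, C6, C7, C3, C9 and C8.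

Now to the energies, and you need a convention for them: what follows is electronic energy at B3LYP-D3(BJ)/def2-SVP in the gas phase wherever nothing else is named, with each barrier counted from the separated molecules. The saddle point and the minima on both sides were optimised at that level alone; the other four levels are single points on those geometries.

So here are your questions. How does the barrier differ once you change the level? And by how much for each one?

Take the shifts before the barriers, and start with the levels that share a name with the geometry's own. To begin, going from B3LYP-D3(BJ)/def2-SVP to B3LYP/6-31G(d)//B3LYP-D3(BJ)/def2-SVP, in electronic energy in the gas phase, raises the barrier, counted from the separated molecules, by 9.4 kcal/mol. Next, going from B3LYP-D3(BJ)/def2-SVP to B3LYP-D3(BJ)/def2-TZVP//B3LYP-D3(BJ)/def2-SVP, in electronic energy in the gas phase, raises the barrier, counted from the separated molecules, by 3.6 kcal/mol. What about the two levels with other names? In the same way, going from B3LYP-D3(BJ)/def2-SVP to ωB97X-D/def2-SVP//B3LYP-D3(BJ)/def2-SVP, in electronic energy in the gas phase, raises the barrier, counted from the separated molecules, by 3.9 kcal/mol. For the remaining one, going from B3LYP-D3(BJ)/def2-SVP to ωB97M-V/def2-TZVP//B3LYP-D3(BJ)/def2-SVP, in electronic energy in the gas phase, raises the barrier, counted from the separated molecules, by 6.8 kcal/mol.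

You now know the shifts, so what are the barriers themselves? The geometry's own level yields a 0.6 kcal/mol barrier in electronic energy above the separated molecules at B3LYP-D3(BJ)/def2-SVP in the gas phase. The next single point comes out as a 10.0 kcal/mol barrier in electronic energy above the separated molecules at B3LYP/6-31G(d)//B3LYP-D3(BJ)/def2-SVP in the gas phase. Then you have a 4.2 kcal/mol barrier in electronic energy above the separated molecules at B3LYP-D3(BJ)/def2-TZVP//B3LYP-D3(BJ)/def2-SVP in the gas phase. After that stands a 4.5 kcal/mol barrier in electronic energy above the separated molecules at ωB97X-D/def2-SVP//B3LYP-D3(BJ)/def2-SVP in the gas phase. The list of barriers closes with a 7.4 kcal/mol barrier in electronic energy above the separated molecules at ωB97M-V/def2-TZVP//B3LYP-D3(BJ)/def2-SVP in the gas phase.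

And what does the step release, counted between the two sides? In the calculation the geometry's own level has a reaction energy in electronic energy between the separate, relaxed molecules of the two sides at B3LYP-D3(BJ)/def2-SVP in the gas phase that comes to -29.5 kcal/mol. In the order used above, you find a reaction energy in electronic energy between the separate, relaxed molecules of the two sides at B3LYP/6-31G(d)//B3LYP-D3(BJ)/def2-SVP in the gas phase that comes to -20.6 kcal/mol. Beside it stands a reaction energy in electronic energy between the separate, relaxed molecules of the two sides at B3LYP-D3(BJ)/def2-TZVP//B3LYP-D3(BJ)/def2-SVP in the gas phase that comes to -23.1 kcal/mol. The fourth entry is a reaction energy in electronic energy between the separate, relaxed molecules of the two sides at ωB97X-D/def2-SVP//B3LYP-D3(BJ)/def2-SVP in the gas phase that comes to -36.6 kcal/mol. The fifth is a reaction energy in electronic energy between the separate, relaxed molecules of the two sides at ωB97M-V/def2-TZVP//B3LYP-D3(BJ)/def2-SVP in the gas phase that comes to -33.3 kcal/mol.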